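`C=C[N:8]=[N+:5]=[N-:1].COC[C:4](C)=[CH2:6]`

Let us draw the two partners side by side and read them slowly. The chain N8, N5, N1 carries a vinyl group on N8. N5, in the middle, bears a formal positive charge, and N1, at the free terminus, bears a formal negative charge. Across from it, C4 carries a methyl group and a methoxymethyl group, whose oxygen stands one carbon away from C4. Its double-bond partner C6 is a methylene end with two hydrogens. So one alkene carbon bears two substituents and the other bears none.

With those groups in view, here is the step as drawn: `C=C[N:8]=[N+:5]=[N-:1].COC[C:4](C)=[CH2:6]>>C=C[N:8]1[N:5]=[N:1][C@@:4](C)(COC)[CH2:6]1`. The step drawn here, read from left to right, is a 1,3-dipolar cycloaddition of an azide to an alkene.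

Reading across the arrow, two bonds form, N8-C6 and N1-C4. In the drawing, C6-C4 drops to a single bond, and N8-N5 drops to a single bond. The drawn product holds a ring of five atoms. The vinyl group stays on N8, and the methyl and methoxymethyl groups stay on C4. The formal charges on N5 and N1 are gone from the drawing.

Energies and bond strengths come next, and they need a convention. The setting, unless another is named: electronic energy, B3LYP-D3(BJ)/def2-SVP, the gas phase, with a barrier measured from the complex of the two partners. By bond order is meant the Wiberg bond order in the IAO basis.

Where do N8 and C6 stand, and N1 and C4, as we set off along the path? 4% of the way along the stretch of the path in which the bonds change, the electronic energy at B3LYP-D3(BJ)/def2-SVP in the gas phase lies 11.6 kcal/mol above the complex of the two partners; N8-C6 measures 2.51 Å (bond order 0.06), N1-C4 measures 2.62 Å (0.05).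

We keep our eyes on N8, N1, C4 and C6 as we move on. Where does the transition state lie? 44% of the stretch of the path in which the bonds change lies before the transition state. How far have the bond changes come there? Judged by how far the bond changes have come at the transition state, 34% on average (under 40% early, over 60% late), the transition state is early; the per cent of the stretch says where it lies on the way, which is another measure. And how high is that transition state? The calculation arrives at a barrier that comes to 19.2 kcal/mol above the complex of the two partners, in electronic energy at B3LYP-D3(BJ)/def2-SVP in the gas phase. Beside it stands a barrier that comes to 24.7 kcal/mol above the complex of the two partners, in electronic energy at ωB97M-V/def2-TZVP//B3LYP-D3(BJ)/def2-SVP in the gas phase. The path runs in one stage.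

We return to the new ring and to the pairs N8 and C6, N1 and C4: 97% of the way along the stretch of the path in which the bonds change, the electronic energy at B3LYP-D3(BJ)/def2-SVP in the gas phase lies 10.5 kcal/mol below the complex of the two partners; N8-C6 measures 1.60 Å (bond order 0.90), N1-C4 measures 1.59 Å (0.90). At 97% of that stretch the path is not yet at its end: the energy there lies 11.8 kcal/mol above the minimum at the product end of the path. The step carries a -22.3 kcal/mol reaction energy between the minima at the two ends of the path, in electronic energy at B3LYP-D3(BJ)/def2-SVP in the gas phase.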